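Two bonds have to be made in `C[C:6](C#N)=[N+:5]=[N-:3].COC[C:7](C)=[S:8]>>COC[C@@:7]1(C)[N:3]=[N:5][C@@:6](C)(C#N)[S:8]1`: C6-S8 and N3-C7. C6-N5 drops to a single bond. S8-C7 drops to a single bond. As drawn, from left to right, this step is a 1,3-dipolar cycloaddition of a diazo compound to a thiocarbonyl group.

Now I read the two molecules atom by atom. C6 carries a methyl group and the cyano group. It is joined to N5, and N5 is joined to N3, the end of that chain. C7 carries a methyl group and a methoxymethyl group, and it is double-bonded to S8. N3 joins C7 and S8 joins C6, so a ring closes through C6, N5, N3, C7 and S8. I count five ring atoms in the product. At the saddle point, the reacting atoms form a ring of five atoms.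

Where do the geometries come from? The saddle point and the minima on both sides were optimised at B3LYP-D3(BJ)/def2-SVP. Every other level is a single point on those geometries. Three questions stand open. How high is the barrier at each level? What reaction energy comes with it? How far does each barrier lie from the one at the starting level?

The setting, unless another is named: electronic energy, B3LYP-D3(BJ)/def2-SVP, the gas phase, with a barrier measured from the separated molecules.

I begin there. The calculation gives a 4.7 kcal/mol barrier at B3LYP-D3(BJ)/def2-SVP in the gas phase, in electronic energy, above the separated molecules. For the whole step I note a reaction energy of -27.9 kcal/mol at B3LYP-D3(BJ)/def2-SVP in the gas phase, in electronic energy, between the separate, relaxed molecules of the two sides.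

Now I change the basis set and keep everything else. What does the barrier come to? Here I get a 4.9 kcal/mol barrier at B3LYP-D3(BJ)/6-31G(d)//B3LYP-D3(BJ)/def2-SVP in the gas phase, in electronic energy, above the separated molecules. Beside it stands a reaction energy of -29.3 kcal/mol at B3LYP-D3(BJ)/6-31G(d)//B3LYP-D3(BJ)/def2-SVP in the gas phase, in electronic energy, between the separate, relaxed molecules of the two sides. From B3LYP-D3(BJ)/def2-SVP to B3LYP-D3(BJ)/6-31G(d)//B3LYP-D3(BJ)/def2-SVP the barrier, counted from the separated molecules, moves by 0.2 kcal/mol: the two values count as about the same; both barriers are in electronic energy in the gas phase.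

Next I take B3LYP/6-31G(d). How high is the barrier now? On the same geometries I have a 13.2 kcal/mol barrier at B3LYP/6-31G(d)//B3LYP-D3(BJ)/def2-SVP in the gas phase, in electronic energy, above the separated molecules. The two sides of the step are separated by a reaction energy of -20.1 kcal/mol at B3LYP/6-31G(d)//B3LYP-D3(BJ)/def2-SVP in the gas phase, in electronic energy, between the separate, relaxed molecules of the two sides. From B3LYP-D3(BJ)/def2-SVP to B3LYP/6-31G(d)//B3LYP-D3(BJ)/def2-SVP the barrier, counted from the separated molecules, rises by 8.5 kcal/mol; both barriers are in electronic energy in the gas phase.

I turn to another functional, with M06-2X/6-31G(d) as the next stop. What is the barrier? I write down a 7.9 kcal/mol barrier at M06-2X/6-31G(d)//B3LYP-D3(BJ)/def2-SVP in the gas phase, in electronic energy, above the separated molecules. With it goes a reaction energy of -35.2 kcal/mol at M06-2X/6-31G(d)//B3LYP-D3(BJ)/def2-SVP in the gas phase, in electronic energy, between the separate, relaxed molecules of the two sides. From B3LYP-D3(BJ)/def2-SVP to M06-2X/6-31G(d)//B3LYP-D3(BJ)/def2-SVP the barrier, counted from the separated molecules, rises by 3.2 kcal/mol; both barriers are in electronic energy in the gas phase.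

Then I change the basis set again and reach M06-2X/6-311+G(d,p). And the barrier here? The computed value is an 8.4 kcal/mol barrier at M06-2X/6-311+G(d,p)//B3LYP-D3(BJ)/def2-SVP in the gas phase, in electronic energy, above the separated molecules. The step as a whole comes with a reaction energy of -33.2 kcal/mol at M06-2X/6-311+G(d,p)//B3LYP-D3(BJ)/def2-SVP in the gas phase, in electronic energy, between the separate, relaxed molecules of the two sides. From B3LYP-D3(BJ)/def2-SVP to M06-2X/6-311+G(d,p)//B3LYP-D3(BJ)/def2-SVP the barrier, counted from the separated molecules, rises by 3.7 kcal/mol; both barriers are in electronic energy in the gas phase.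

One level remains: PBE0-D3(BJ)/def2-SVP. What does it give for the same two questions? I find a 4.2 kcal/mol barrier at PBE0-D3(BJ)/def2-SVP//B3LYP-D3(BJ)/def2-SVP in the gas phase, in electronic energy, above the separated molecules. Alongside stands a reaction energy of -34.9 kcal/mol at PBE0-D3(BJ)/def2-SVP//B3LYP-D3(BJ)/def2-SVP in the gas phase, in electronic energy, between the separate, relaxed molecules of the two sides. From B3LYP-D3(BJ)/def2-SVP to PBE0-D3(BJ)/def2-SVP//B3LYP-D3(BJ)/def2-SVP the barrier, counted from the separated molecules, moves by 0.5 kcal/mol: the two values count as about the same; both barriers are in electronic energy in the gas phase.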